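The forecaster could see the two drawn structures, the list of bonds that change, and the level and medium asked for; it could see no energy, no length and no bond order from the calculation. The reactant `C=[C:8]1C[CH:5]=[CH:7][O:1][O:6]1` is a six-membered ring that holds the peroxide pair O1 and O6. C8 carries a methylene group outside the ring and is bonded to O6. C5 and C7 share the double bond of the ring, and C7 is bonded to O1. In the product `C=[C:8]1C[C@H:5]1/[CH:7]=[O+:1]\[O-:6]` the six-membered ring is gone. C8-O6 breaks and C8-C5 forms, so a three-membered carbon ring closes that still bears the methylene group on C8. Outside this small ring C5-C7 drops to a single bond, C7 is drawn with a double bond to O1, O1 carries a formal positive charge and O6 a formal negative charge.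

From these structures the forecaster reasoned that the product should be costly, because it would combine a small ring bearing an outside double bond with a charged oxygen pair. The forecaster judged the reactant to be the comfortable partner, so that the step should run clearly upward in energy. The forecaster inferred that the saddle point would therefore lie late. The forecaster thought that the new carbon-carbon bond would be only partly made while the old carbon-oxygen bond would be stretched somewhat further than that. For the height it reasoned that C8 should be reluctant to bend toward C5 and that a high-lying product should push the barrier above ordinary pericyclic values.

The geometry of the saddle point comes next, where the reacting atoms form a ring of five atoms. In the optimised structure the new bond appears as C8-C5 at 1.69 Å at the transition state. The forecast of 1.98 Å for C8-C5 was 0.29 Å too long. The other bond of the pair starts as C8-O6 at 1.38 Å at the reactant end of the path, and the saddle point has C8-O6 at 1.91 Å at the transition state. On this length, the forecast of 2.08 Å for C8-O6 was 0.17 Å too long.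

How far have the two bonds come? One convention is needed here: bond orders are Wiberg bond orders in the IAO basis and charges are IAO charges, at B3LYP-D3(BJ)/def2-SVP. By that count, C8-C5 stands at 70% of its change in bond order at the transition state, and C8-O6 stands at 62% of its change in bond order. On this measure the guess that the old bond would have gone further than the new one does not hold, though C8-O6 is the longer of the two. As to the place of the saddle point along the path, the blind forecast that the transition state would be late holds: the transition state is late.

The height remains. For the energies, unless something else is named, an energy here is an electronic energy at ωB97M-V/def2-TZVP on geometries from B3LYP-D3(BJ)/def2-SVP in the gas phase, and a barrier is counted from the minimum at the reactant end of the path. The far end of the path lies at a reaction energy of 53.6 kcal/mol in electronic energy between the minima at the two ends of the path at ωB97M-V/def2-TZVP//B3LYP-D3(BJ)/def2-SVP in the gas phase. The calculation finds a 67.3 kcal/mol barrier in electronic energy above the minimum at the reactant end of the path at ωB97M-V/def2-TZVP//B3LYP-D3(BJ)/def2-SVP in the gas phase. Against this number, the blind forecast of 39.0 kcal/mol for the barrier in electronic energy above the minimum at the reactant end of the path at ωB97M-V/def2-TZVP//B3LYP-D3(BJ)/def2-SVP in the gas phase was 28.3 kcal/mol too low.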